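Student: If someone sees only the drawn structures of this addition, how close can a forecast of the barrier and of the transition state come to the calculation?

Start with what the forecaster could see. It had the two drawn reactants, the drawn product, the list of bonds that change, and the method to be used. It had no energy, no distance and no charge from the calculation. To name the molecules, partner A is `[CH2:3]=[CH:9][NH2:8]`, which bears H8, C3, N8 and C9, and partner B is `[H]/N=C(C)/[C:7](C)=[N:4]/[H]`, which bears N4 and C7. The whole step, with labels, is `[H]/N=C(C)/[C:7](C)=[N:4]/[H].[NH2:8][CH:9]=[CH2:3]>>[H]/N=C(\C)[C:7](C)([NH2:4])[CH2:3]/[CH:9]=[N:8]/[H]`. Reading the drawing is free to anyone. C7-C3 forms and N4-H8 forms, while N8-H8 breaks. C9-C3 drops to a single bond, N8-C9 rises to a double bond, and C7-N4 drops to a single bond. The reacting atoms form a ring of six atoms at the transition state.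

Now the reasoning toward the guesses. The forecaster pictured one cyclic transfer of the hydrogen along with the making of the carbon-carbon bond. It reasoned that the lone pair on the amine nitrogen should push electron density onto the terminal carbon. It thought that the imine carbon should accept it readily, since the second imine group next to it could take up negative charge. The forecaster argued that this pairing should bring the barrier down. Against that, the forecaster judged an imine to be a weaker acceptor than a carbonyl group would be, and it thought that the methyl groups would get in the way of the new carbon-carbon bond. Weighing the two sides, the forecaster concluded that the barrier should be moderate. For the geometry, the forecaster expected the carbon-carbon contact to have the length usual for a transition state of this kind. It expected the hydrogen to sit still closer to its old nitrogen, so that the new nitrogen-hydrogen contact should be stretched but within bonding range. As to the place of the saddle point, it guessed central.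

Then the calculation, beginning with geometry. The optimised saddle point has a C7-C3 distance of 2.07 Å at the transition state. The forecast of 2.15 Å for C7-C3 is 0.08 Å longer than the calculated value and counts as a hit. The hydrogen in flight comes next, and the same structure has an N4-H8 distance of 1.39 Å. For this contact, the forecast of 1.40 Å for N4-H8 is 0.01 Å longer than the calculated value and counts as a hit. On the side of the old bond, N4-H8 at the transition state, 1.39 Å, is longer than N8-H8, 1.20 Å. The vibration that carries the system over the top has a single imaginary frequency of 1122i cm-1.

Before asking how far each bond has changed, one convention: the charges are IAO charges and the bond orders are of Wiberg's kind, in the IAO basis, at B3LYP-D3(BJ)/def2-SVP. By that measure, C7-C3 stands at 49% of its change in bond order at the transition state, and N4-H8 stands at 34% of its change in bond order. For the bond that breaks, N8-H8 stands at 35% of its change in bond order. The summary figure follows: on average the three forming and breaking bonds stand at 40% of their change in bond order. On the place of the saddle point along the path, the blind forecast that the transition state would be central does not hold: the saddle point is early.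

The energy remains, and it needs its convention too: barriers are counted from the complex of the two partners; unless something else is named they are given in electronic energy, in the gas phase, at M06-2X/def2-TZVP//B3LYP-D3(BJ)/def2-SVP. The geometry level by itself yields a barrier in electronic energy above the complex of the two partners at B3LYP-D3(BJ)/def2-SVP in the gas phase that comes to 31.2 kcal/mol. A second functional on the same geometries has a barrier in electronic energy above the complex of the two partners at ωB97M-V/def2-TZVP//B3LYP-D3(BJ)/def2-SVP in the gas phase that comes to 35.8 kcal/mol. The reference value of this answer is a barrier in electronic energy above the complex of the two partners at M06-2X/def2-TZVP//B3LYP-D3(BJ)/def2-SVP in the gas phase that comes to 34.9 kcal/mol. The blind forecast of 27.0 kcal/mol for the barrier in electronic energy above the complex of the two partners at M06-2X/def2-TZVP//B3LYP-D3(BJ)/def2-SVP in the gas phase lies 7.9 kcal/mol under the calculated value.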